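`CC(=O)O/[C:7](=[C:10](\C)[N-:2][N+:1]#[C:6]C)[CH3:4]`

Start with what you can read off the drawing. C6 carries a methyl group and is joined to N1 by a triple bond as drawn. N1 bears the formal plus charge, and N2, its neighbour, bears the formal minus charge. N2 is joined to C10, which holds another methyl group and a double bond to C7. C7 carries the acetate oxygen and C4, a methyl carbon, and one of the hydrogens on C4 is H4.

Now write the step out in full: `CC(=O)O/[C:7](=[C:10](\C)[N-:2][N+:1]#[C:6]C)[CH3:4]>>CC(=O)O[C:7](/[C:10](C)=[N:2]\[N:1]=[CH:6]\C)=[CH2:4]`. What has to change? H4 must leave C4 for C6, so the C4-H4 bond breaks and the C6-H4 bond forms. Walk along the chain and you can read off the rest. C4-C7 rises to a double bond, C7-C10 drops to a single bond and C10-N2 rises to a double bond. N1-C6 is drawn triple on the left and double on the right.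

As drawn, from left to right, this step is a [1,6] shift of hydrogen from a methyl group, cis to the dipole on the far carbon of the vinyl group, to the nitrile carbon of an N-vinyl nitrile imine, giving an azine. This shift is one of two rival steps of this nitrile imine, and this calculation does not show it to beat the other, ring closure to a 4H-pyrazole.

Where was the geometry found? The saddle point and the minima on both sides were optimised at B3LYP-D3(BJ)/def2-SVP in the gas phase, and each other level you meet today is a single point on those geometries. That leaves two questions for you. How high is the barrier at the geometry's own level, and how far does the number differ from one level to another?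

Unless the sentence names something else, read every energy as electronic energy at B3LYP-D3(BJ)/def2-SVP in the gas phase and every barrier as measured from the minimum at the reactant end of the path.

Take the differences one level at a time, beginning on the same basis set. Set against B3LYP-D3(BJ)/def2-SVP, B3LYP/def2-SVP//B3LYP-D3(BJ)/def2-SVP raises the barrier, counted from the minimum at the reactant end of the path, by 2.1 kcal/mol; both barriers are in electronic energy in the gas phase. Now change the basis set. Set against B3LYP-D3(BJ)/def2-SVP, B3LYP-D3(BJ)/6-31G(d)//B3LYP-D3(BJ)/def2-SVP moves the barrier, counted from the minimum at the reactant end of the path, by 0.4 kcal/mol: the two values count as about the same; both barriers are in electronic energy in the gas phase. What about another functional? Set against B3LYP-D3(BJ)/def2-SVP, PBE0-D3(BJ)/def2-SVP//B3LYP-D3(BJ)/def2-SVP moves the barrier, counted from the minimum at the reactant end of the path, by 0.8 kcal/mol: the two values count as about the same; both barriers are in electronic energy in the gas phase. Stay with that functional and change its basis set. Set against B3LYP-D3(BJ)/def2-SVP, PBE0-D3(BJ)/def2-TZVP//B3LYP-D3(BJ)/def2-SVP moves the barrier, counted from the minimum at the reactant end of the path, by 0.3 kcal/mol: the two values count as about the same; both barriers are in electronic energy in the gas phase.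

And the barriers themselves? With the saddle point and the minima on both sides kept as optimised at B3LYP-D3(BJ)/def2-SVP, the barrier in electronic energy above the minimum at the reactant end of the path in the gas phase comes to 18.6 kcal/mol at B3LYP-D3(BJ)/def2-SVP, 20.7 kcal/mol at B3LYP/def2-SVP, 18.2 kcal/mol at B3LYP-D3(BJ)/6-31G(d), 17.8 kcal/mol at PBE0-D3(BJ)/def2-SVP and 18.3 kcal/mol at PBE0-D3(BJ)/def2-TZVP.

What about the two ends of the path? Keep the same order of levels in your head. The calculation starts with a reaction energy of -21.5 kcal/mol at B3LYP-D3(BJ)/def2-SVP in the gas phase, in electronic energy, between the minima at the two ends of the path. Next comes a reaction energy of -20.7 kcal/mol at B3LYP/def2-SVP//B3LYP-D3(BJ)/def2-SVP in the gas phase, in electronic energy, between the minima at the two ends of the path. Then comes a reaction energy of -23.8 kcal/mol at B3LYP-D3(BJ)/6-31G(d)//B3LYP-D3(BJ)/def2-SVP in the gas phase, in electronic energy, between the minima at the two ends of the path. The next entry is a reaction energy of -20.2 kcal/mol at PBE0-D3(BJ)/def2-SVP//B3LYP-D3(BJ)/def2-SVP in the gas phase, in electronic energy, between the minima at the two ends of the path. And the series closes with a reaction energy of -21.6 kcal/mol at PBE0-D3(BJ)/def2-TZVP//B3LYP-D3(BJ)/def2-SVP in the gas phase, in electronic energy, between the minima at the two ends of the path.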